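Look at the groups in `CC[C:5]#[N+:2][N-:9]C.Cl[C:7]#[CH:8]>>CC[c:5]1[n:2][n:9](C)[cH:8][c:7]1Cl`: an ethyl group sits on C5, a methyl group on N9, a chlorine on C7 and a hydrogen on C8. The first molecule is a three-atom chain of C5, N2 and N9, drawn with a triple bond between C5 and N2, a positive charge on N2 and a negative charge on N9. Its partner is chloroacetylene, a two-carbon alkyne with its triple bond between C7 and C8. The two ends of the chain are where the new connections are made: C5-C7 forms at the carbon end and N9-C8 forms at the nitrogen end, and no bond is drawn as breaking. C5-N2 and C7-C8, drawn triple in the starting molecules, are ring bonds in the product. That product is a new, neutral five-membered ring of three carbons and two neighbouring nitrogens.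

For this reaction's class there is a card (the numbers of one class's reactions, counted together), made from 31 reactions that we computed ourselves; as drawn, each is a 1,3-dipolar cycloaddition of a nitrile imine to an alkyne; all of them pair a nitrile imine with a terminal alkyne; where a reaction has more than one path, the card counts the one that bonds the substituted carbon of the alkyne to the carbon end of the dipole. A barrier counts from the complex of the two partners; all energies are electronic, at ωB97M-V/def2-TZVP//B3LYP-D3(BJ)/def2-SVP in the gas phase. Half of the card's barriers lie under 12.0 kcal/mol, half over it; the middle eight tenths reach from 9.3 kcal/mol to 14.0 kcal/mol. The card's test on itself: each member is left out in turn and given the median of the others; the mean absolute error is 1.7 kcal/mol, and 65% of the estimates lie within two kcal/mol. The card's estimate for this reaction, made without it, comes to 11.9 kcal/mol. The barrier that the calculation finds for this reaction is 12.0 kcal/mol. Held against the range that eight in ten of the card's barriers fill, this barrier lies inside it. The estimate stands 0.1 kcal/mol too low, which is smaller than the 1.7 kcal/mol that the card errs by on the mean. At the saddle point, for C5-C7 eight of ten of the card's reactions have 2.32 Å to 2.47 Å, the card estimates 2.37 Å, and the calculation gives 2.38 Å; for N9-C8 eight of ten of the card's reactions have 2.27 Å to 2.48 Å, the card estimates 2.39 Å, and the calculation gives 2.46 Å.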